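Read the groups off the reaction as drawn, `N#C[C:9]#[N+:5][O-:8].COC(=O)[C:3](Cl)=[CH2:2]>>COC(=O)[C@@:3]1(Cl)[C:9](C#N)=[N:5][O:8][CH2:2]1`. A cyano group sits on C9, the carbon of the nitrile oxide. C9 is joined to N5, which bears a formal positive charge, and N5 is joined to O8, which bears a formal negative charge. In the alkene, C3 carries both a chlorine and a methyl ester group, and C2 is a methylene end with no substituent.

Which atoms of the two molecules end up joined? The product settles this by its connections: C9 is bonded to C3, and O8 is bonded to C2. So the carbon end of the nitrile oxide meets the alkene carbon that bears the chlorine and the ester group, and the oxygen end meets the methylene end. The new ring of the product runs from O8 to C2, on to C3, on to C9, on to N5 and back to O8.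

What becomes of the multiple bonds? C3-C2 drops to a single bond, and C9-N5 drops to a double bond. The formal charges on N5 and O8 are gone in the product. C3 now carries four different groups and is drawn as a single stereocentre. The cyano group stays on C9, the chlorine and the ester group stay on C3, and none of their own bonds is among those that change.

How many steps does this take? Here it is one step: two bonds form in it, and at the saddle point the reacting atoms form a ring of five atoms.

How high is that saddle point?

No structure was relaxed in a solvent: each number there rests on single points at the gas-phase geometries and is set against the gas phase; energies are electronic, at B3LYP-D3(BJ)/def2-SVP, the barrier counted from the complex of the two partners; 0.5 kcal/mol or less counts as about the same. For this ring closure the calculation finds a barrier of 17.5 kcal/mol in the gas phase.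

The conductor-like model raises the barrier by 0.3 kcal/mol in acetonitrile and raises it by 0.2 kcal/mol in toluene: both count as about the same as in the gas phase.

SMD raises the barrier by 0.6 kcal/mol in acetonitrile and raises it by 0.8 kcal/mol in toluene.

For toluene SMD leaves the barrier 0.6 kcal/mol above the conductor-like model's, the larger of the two gaps between the models.

By charge is meant the IAO charge. The labelled atoms are C2 and C3 of the alkene and C9, N5 and O8 of the nitrile oxide, and at them C9-C3 and O8-C2 form, C3-C2 drops to a single bond and C9-N5 drops to a double bond.

Signs aside, the labelled atoms bear 0.19 e less charge at the transition state than at the reactant end of the path. Of every 100 steps computed alike whose labelled atoms bear over 0.10 e less charge, signs aside, at the transition state, acetonitrile in the conductor-like model lowers the barrier in 31, leaves it about the same in 36 and raises it in 33: this step is one of the 36 with about the same barrier; in SMD acetonitrile raises this step's barrier.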